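What has to happen to the bonds in `C[N:2]([CH3:8])[CH2:4][C:7](N)=O>>C[N+:2](=[CH2:8])[CH2-:4].N[CH:7]=O`, and how far does the barrier of this step move between two kinds of calculation?

Name the bonds by their atoms: C7-H8 has to form, while C4-C7 and C8-H8 have to break. Its class: steps of two public data sets, computed anew, in which bonds between the same elements form, break and change their order in the same pattern.

Start with the reactant, `C[N:2]([CH3:8])[CH2:4][C:7](N)=O`, one neutral molecule with no formal charges. N2 is a tertiary amine nitrogen with three carbons on it: an unlabelled methyl group, the methyl carbon C8 and the methylene carbon C4. C4 links N2 to C7, the carbonyl carbon of a primary amide, which bears the oxygen and an amino group. H8 is one of the three hydrogens on C8. Read along the chain and you meet C8, N2, C4 and C7 in that order, with H8 attached at one end.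

Now the change. H8 has to leave C8 and end up on C7, at the other end of that chain. At the saddle point the reacting atoms form a ring of five atoms: C8, N2, C4, C7 and H8. The loss of C4-C7 parts the molecule into two fragments, so one molecule goes in and two come out. The carbonyl oxygen and the amino group on C7 stand outside the bonds that change, and so does the unlabelled methyl group on N2.

One fragment is formamide, `N[CH:7]=O`, in which C7 now bears the former H8. The other is an azomethine ylide, `[CH2:8]=[N+:2]([CH2-:4])C`: C8-N2 rises to a double bond, N2 carries a formal positive charge, and C4 is a carbon with a formal negative charge, joined to N2 by a line drawn single.

Counted from the minimum at the reactant end of the path: electronic energies, gas phase, geometries from B3LYP-D3(BJ)/def2-SVP throughout. +0.6 kcal/mol: by so much this step's barrier moves from M06-2X/def2-TZVP, 70.8 kcal/mol, to ωB97M-V/def2-TZVP, 71.4 kcal/mol. Its class, 79 steps computed alike, has a median of +0.4 kcal/mol for that change, with eight of ten from -0.1 kcal/mol to +0.8 kcal/mol: this step lies inside that span. The class's median move, +0.4 kcal/mol, is small: what counts on a next step of this class computed alike is the allowance: the barrier at M06-2X/def2-TZVP with the median added came within 0.5 kcal/mol of the barrier at ωB97M-V/def2-TZVP in eight of ten or more of these steps. This step's own sum, 71.2 kcal/mol, misses its barrier at ωB97M-V/def2-TZVP by 0.2 kcal/mol: within the allowance; with nothing added the two barriers lie 0.6 kcal/mol apart; this step is one of the 79 steps counted.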